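In the step `O=C[C:2](=[CH2:7])[CH2:9][CH2:3][C:8](C=O)=[CH2:4]>>O=C[C:2]([CH2:7][CH2:4][C:8](C=O)=[CH2:3])=[CH2:9]`, where C7-C4 has to be made and C9-C3 has to be broken, what happens at each labelled atom, and how does the barrier of this step stand among the barriers of its class? The step drawn here, read from left to right, is a Cope rearrangement.

The reactant is an open-chain dialdehyde and a diene. Its six reacting carbon atoms form a chain that runs C7, C2, C9, C3, C8, C4, with a carbon-carbon double bond at each end of that chain: C7-C2 on one side and C8-C4 on the other. C7 and C4 are terminal methylene ends. C9 and C3 are the two methylene groups in the middle of the chain, joined to each other by the single bond C9-C3. C2 and C8 each carry a formyl group, and these two groups are the only substituents on the chain. Each stays attached to its carbon atom through the step.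

The step joins the two terminal methylene ends: C7-C4 forms as a new carbon-carbon single bond. C9-C3 breaks in the same step. C7-C2 drops to a single bond, and C8-C4 drops to a single bond. C2-C9 rises to a double bond, and C3-C8 rises to a double bond. At the saddle point the six reacting atoms form a ring with the shape of a chair.

In the product, C7 and C4 are the methylene groups in the middle of the chain, and C9 and C3 are its terminal methylene ends. Stripped of its labels, the product is the same molecule as the reactant.

Both barriers are electronic energies in the gas phase, counted from the reactant at its lowest located minimum, on geometries from B3LYP-D3(BJ)/def2-SVP. This step's barrier reads 26.1 kcal/mol at B3LYP/def2-SVP and 25.3 kcal/mol at B3LYP-D3(BJ)/def2-SVP, a move by -0.8 kcal/mol. For that change the class's median is -2.6 kcal/mol over 506 steps computed alike; eight of ten lie between -5.0 kcal/mol and -1.6 kcal/mol; this step lies over the upper end of that span. A next step of this class computed alike: its barrier at B3LYP/def2-SVP plus the class's median, give or take 2.4 kcal/mol, is what to expect at B3LYP-D3(BJ)/def2-SVP: it held in eight of ten or more of these steps. Tried on this step: 23.5 kcal/mol expected, 25.3 kcal/mol found at B3LYP-D3(BJ)/def2-SVP: off by 1.8 kcal/mol, inside the allowance.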